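Question: how does `C=C(/C=C\C)CN` split into `C=N` and `C=C=CCC`, what does the transition state look like, and how high is the barrier?

A forecaster was given the drawn structures, the list of bonds that change, the level and the medium. It was given no length, no bond order and no energy from the calculation. The labelled reaction is `C=[C:6](/[CH:4]=[CH:1]\C)[CH2:9][NH2:2]>>[NH:2]=[CH2:9].C=[C:6]=[CH:4][CH2:1]C`. The drawn structures say this much. H2 stands on N2, N2 is joined to C9, and C9 is joined to C6. From C6 the chain runs through C4 to C1, which carries a methyl group. In the step, C1-H2 forms. N2-H2 breaks and C9-C6 breaks. C9-N2 rises to a double bond, C6-C4 rises to a double bond, and C4-C1 drops to a single bond. The reacting atoms form a ring of six atoms at the transition state.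

The forecaster reasoned that the hydrogen must leave a strong bond to nitrogen, and it thought that the new imine would repay only part of that cost. It reasoned further that the diene would have to give up its conjugation to end as an allene. The forecaster saw no polar group that could steady a separation of charge, so it expected a neutral shift of electrons around the ring, and from these points it guessed its barrier. For the geometry, the forecaster pictured the hydrogen roughly midway between N2 and C1, so the new bond to carbon should still be stretched. The bond between the two heavy atoms C9 and C6 was thought to be only partly cut at the saddle point. On the position of the transition state along the path, the forecaster concluded that it would be central.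

Now the calculation, beginning with geometry. The new bond is found with C1-H2 at 1.33 Å at the transition state, against C1-H2 at 1.10 Å at the product end of the path. The blind forecast of 1.48 Å for C1-H2 at the transition state was 0.15 Å too long, which counts as a hit. The bond that gives up the hydrogen starts with N2-H2 at 1.02 Å at the reactant end of the path and has N2-H2 at 1.35 Å at the transition state. The bond between the heavy atoms starts with C9-C6 at 1.52 Å at the reactant end of the path, and the optimised saddle point has C9-C6 at 2.17 Å at the transition state. As to this distance, the forecast of 2.12 Å for C9-C6 was 0.05 Å too short, which counts as a hit.

The motion across the saddle point is marked by a single imaginary frequency of 1326i cm-1. Within that mode, of the stretching of the three forming and breaking bonds in the imaginary mode, N2-H2 makes up 52%, and of the stretching of the three forming and breaking bonds in the imaginary mode, C1-H2 makes up 47%. For the third bond, of the stretching of the three forming and breaking bonds in the imaginary mode, C9-C6 makes up 1%.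

The next thing to ask is how far each bond has come. A word on the quantities: the bond orders are of Wiberg's kind, in the IAO basis and the charges are IAO charges, at B3LYP-D3(BJ)/def2-SVP. For the hydrogen's new bond, C1-H2 has covered 51% of the way to its product bond order at the transition state, and for its old one, N2-H2 has covered 56% of the way to its product bond order. At the transition state, N2-H2 and C1-H2 are about equally far along. For the cleaving bond, C9-C6 has covered 63% of the way to its product bond order at the transition state. Over all three, the three forming and breaking bonds have made 57% of their change in bond order on average. The bonds that only change their order show a C9-N2 bond order of 1.53, a C6-C4 bond order of 1.51 and a C4-C1 bond order of 1.29. The path has a single stage. On where the saddle point lies: the blind forecast that the transition state would be central holds: the saddle point is central.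

The energies remain. Their convention comes once: unless something else is named, an energy here is an electronic energy at M06-2X/def2-TZVP on geometries from B3LYP-D3(BJ)/def2-SVP in the gas phase, and a barrier is counted from the minimum at the reactant end of the path. The two fragments lie at a reaction energy in electronic energy between the minima at the two ends of the path at M06-2X/def2-TZVP//B3LYP-D3(BJ)/def2-SVP in the gas phase that comes to 31.9 kcal/mol. The geometry level itself yields a barrier in electronic energy above the minimum at the reactant end of the path at B3LYP-D3(BJ)/def2-SVP in the gas phase that comes to 58.1 kcal/mol. A second single-point level yields a barrier in electronic energy above the minimum at the reactant end of the path at ωB97M-V/def2-TZVP//B3LYP-D3(BJ)/def2-SVP in the gas phase that comes to 64.7 kcal/mol. The climb to the saddle point is a barrier in electronic energy above the minimum at the reactant end of the path at M06-2X/def2-TZVP//B3LYP-D3(BJ)/def2-SVP in the gas phase that comes to 63.3 kcal/mol. The blind forecast of 46.0 kcal/mol for the barrier in electronic energy above the minimum at the reactant end of the path at M06-2X/def2-TZVP//B3LYP-D3(BJ)/def2-SVP in the gas phase was 17.3 kcal/mol too low.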